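The forecaster thought of one group before anything else: the trifluoromethyl group on the ring alkene. I write the step down as drawn: `C1CC1[N+:6](=[CH2:5])[O-:1].FC(F)(F)[C:9]1=[CH:8]CCC1>>FC(F)(F)[C@@:9]12CCC[C@@H:8]1[O:1][N:6](C1CC1)[CH2:5]2`.

As drawn, from left to right, this step is a 1,3-dipolar cycloaddition of a nitrone to an alkene.

The group on the reacting carbon of the ring sits under the dipole's middle atom, and the ring that holds the reacting double bond points away from that atom.

I take the drawing atom by atom. Partner A is `[CH2:5]=[N+:6]([O-:1])C1CC1`, which bears O1, C5 and N6, and partner B is `FC(F)(F)[C:9]1=[CH:8]CCC1`, which bears C8 and C9. In partner A, C5 is a methylene end, double-bonded to N6. N6 carries a formal positive charge and a cyclopropyl group. O1 sits on N6 with a formal negative charge. Partner B is a ring of five carbons. C9 carries the trifluoromethyl group, C8 carries one hydrogen, and the double bond joins those two. Two bonds must form: C5-C9 and O1-C8. C5-N6 drops to a single bond, and C9-C8 drops to a single bond. In the product, O1, N6, C5, C9 and C8 make a new ring of five atoms, fused to the old carbon ring at C9 and C8. That much I can read off the structures.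

Now the forecast. The forecaster reasoned that the trifluoromethyl group would lower the alkene's empty orbital and, probably mistakenly, that it would make C9 the electrophilic end, which in such an alkene is usually the far carbon, C8. On the forecaster's premise, attack by the nitrone carbon should suit the C9 end. C9 would also become a fully substituted centre, and that should keep C5-C9 long. The forecaster thought O1-C8 would stay long as well. It concluded that C5-C9 should be the shorter of the two. For the barrier, the forecaster reasoned that joining two separate molecules would carry an entropic cost. The trisubstituted alkene should add to the climb, and the trifluoromethyl group should offset part of it. The forecaster pictured a central transition state with much alkene character kept.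

I go to the calculation, and I take the geometry before any energy. The calculation places C5-C9 at 2.17 Å at the transition state. The forecast of 2.15 Å for C5-C9 proved 0.02 Å too short, which counts as a hit. That settles the carbon end, so I move to the oxygen end.

At that end I find O1-C8 at 2.07 Å. The forecast of 2.35 Å for O1-C8 proved 0.28 Å too long. The guess that C5-C9 would be the shorter of the two forming bonds does not hold. For scale, I set beside them C5-C9 at 1.55 Å at the product end of the path and O1-C8 at 1.44 Å.

Lengths alone leave me short of a measure, so I want a second yardstick. By bond order is meant the Wiberg bond order in the IAO basis, by charge the IAO charge, at B3LYP-D3(BJ)/def2-SVP. The transition state shows a C5-C9 bond order of 0.38 at the transition state and an O1-C8 bond order of 0.37. The three bonds around them stand at a C5-N6 bond order of 1.37, a C9-C8 bond order of 1.42 and an N6-O1 bond order of 1.21. C5-C9 has covered 40% of the way to its product bond order, and O1-C8 has covered 39% of the way to its product bond order. At the transition state, C5-C9 and O1-C8 are about equally far along. On average the two forming bonds stand at 40% of their change in bond order at the transition state. On the position of the transition state along the path: the blind forecast that the transition state would be central does not hold: the transition state is early.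

Next I follow the electrons. For C5 I put -0.26 e on C5 at the reactant end of the path beside -0.18 e on C5 at the transition state. For O1 I put -0.52 e on O1 at the reactant end of the path beside -0.43 e on O1 at the transition state. Between the molecules, partner A has given up 0.03 e of charge at the transition state, and partner B has taken up 0.03 e of charge at the transition state. The frontier orbitals of the separated partners are the next thing I check. The gap from the HOMO of partner B to the LUMO of partner A at B3LYP-D3(BJ)/def2-SVP, 6.6 eV, is larger than the gap from the HOMO of partner A to the LUMO of partner B at B3LYP-D3(BJ)/def2-SVP, 5.7 eV.

Only now do I turn to energy. Energies are given in free energy (harmonic, 1 atm) at ωB97M-V/def2-TZVP//B3LYP-D3(BJ)/def2-SVP in the gas phase and a barrier is counted from the separated molecules, unless something else is named. I split the climb into its parts, reshaping and contact. The 13.3 kcal/mol of electronic energy to distort partner A, the 11.0 kcal/mol of electronic energy to distort partner B and the electronic interaction energy of -21.8 kcal/mol between them add up to the barrier of 2.5 kcal/mol in electronic energy above the separated molecules at B3LYP-D3(BJ)/def2-SVP in the gas phase. The electronic distortion energy of partner B at B3LYP-D3(BJ)/def2-SVP in the gas phase, 11.0 kcal/mol, is smaller than that of partner A, 13.3 kcal/mol.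

Two energies remain, and I take the end of the path before the top. The step as a whole carries a reaction energy that comes to -21.1 kcal/mol in free energy (harmonic, 1 atm) between the separate, relaxed molecules of the two sides at ωB97M-V/def2-TZVP//B3LYP-D3(BJ)/def2-SVP in the gas phase. For the climb itself, the calculation arrives at a 23.4 kcal/mol barrier in free energy (harmonic, 1 atm) above the separated molecules at ωB97M-V/def2-TZVP//B3LYP-D3(BJ)/def2-SVP in the gas phase. The blind forecast of 28.0 kcal/mol for the barrier in free energy (harmonic, 1 atm) above the separated molecules at ωB97M-V/def2-TZVP//B3LYP-D3(BJ)/def2-SVP in the gas phase proved 4.6 kcal/mol too high.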